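`Clc1ccc([C:9]#[N+:8][S-:4])cc1.COC[C:1]#[CH:7]`

Two new bonds have to be made, C9-C1 and S4-C7, and two existing bonds, C9-N8 and C1-C7, have to give up bond order, in the step `Clc1ccc([C:9]#[N+:8][S-:4])cc1.COC[C:1]#[CH:7]>>COC[c:1]1[c:9](-c2ccc(Cl)cc2)[n:8][s:4][cH:7]1`. The step drawn here, read from left to right, is a 1,3-dipolar cycloaddition of a nitrile sulfide to an alkyne. The nitrile sulfide `[S-:4][N+:8]#[C:9]c1ccc(Cl)cc1` is drawn as a chain of three reacting atoms, C9, N8 and S4, with a triple bond between C9 and N8, a formal positive charge on N8 and a formal negative charge on S4. C9 carries a para-chlorophenyl group, whose ring is joined directly to C9. N8 has no substituent beyond its two neighbours in the chain, and S4 is the bare terminal atom. The alkyne `[CH:7]#[C:1]COC` supplies the other two reacting atoms, C1 and C7, joined by a triple bond. C7 is the terminal alkyne carbon and bears a hydrogen. C1 is the internal alkyne carbon and bears a methoxymethyl group: a methylene carbon attached to C1, then an ether oxygen, then a methyl group. The two ends of the chain meet the two alkyne carbons: C9 bonds to C1, S4 bonds to C7, and a ring closes through N8. This pairing joins the carbon bearing the aryl group to the carbon bearing the methoxymethyl group, and it joins the unsubstituted sulfur end to the carbon bearing hydrogen. C9-N8 and C1-C7, each triple as drawn in the reactants, stay in place as bonds of the new ring, and neither breaks. The nitrogen-sulfur bond of the reactant also stays, and the formal charges on N8 and S4 are gone from the drawn product. The isothiazole `COC[c:1]1[cH:7][s:4][n:8][c:9]1-c1ccc(Cl)cc1` holds a five-membered ring of three carbons, one nitrogen and one sulfur. Read around that ring, the atoms run S4, N8, C9, C1, C7 and back to S4. The aryl group on C9 and the methoxymethyl group on C1 stand on neighbouring ring carbons, and C7, next to sulfur, keeps its hydrogen. Counted from the complex of the two partners, the energies are electronic, at B3LYP-D3(BJ)/def2-SVP in the gas phase; how far a bond has come is measured by the share made of its change in Wiberg bond order from end to end of the path. This step's barrier is 16.1 kcal/mol and its reaction energy -70.5 kcal/mol. The saddle point in numbers: C9-C1 2.34 Å (bond order 0.23) and S4-C7 2.65 Å (bond order 0.26). 20%: so far, on the mean, the two forming bonds have come at the saddle point; over 205 steps of the class, computed alike, the median is 18%, and the middle eight tenths run from 16% to 20%: this step lies at the upper edge of that span, within a point of its end. These steps split at their median reaction energy, -75.4 kcal/mol: the more downhill half has its saddle points at a median of 17%, the other half at 19%: in this class the bonds have come less far at the saddle points of the more downhill steps; this step is of the less downhill half. Beside two other classes computed alike, from the most downhill on, each with its median reaction energy and the median of how far the bonds have come at its saddle points: this step's class, 205 steps: -75.4 kcal/mol, 18%; a transfer of two hydrogens from an amine borane to an imine, 36 steps: -19.1 kcal/mol, 38%; a cheletropic loss of carbon monoxide from a cyclic ketone to a diene, 333 steps: +28.4 kcal/mol, 58%. A next step of this step's class has 2 points to allow for around the class's median: eight of ten or more of its steps keep within that; less far the more downhill that next step is. With the geometries unchanged, a better level, ωB97M-V/def2-TZVP, gives this step a reaction energy of -78.6 kcal/mol. At ωB97M-V/def2-TZVP the median reaction energy for this step's class would be about -83 kcal/mol in place of -75.4 kcal/mol.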